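Start with me at the reactant end of the path, where every bond still stands as drawn: `CS(=O)(=O)[N:8]=[N+:4]=[N-:9].C=CC[CH:5]=[CH2:3]>>C=CC[C@H:5]1[N:8](S(C)(=O)=O)[N:4]=[N:9][CH2:3]1`. On the left you have two molecules. In `CS(=O)(=O)[N:8]=[N+:4]=[N-:9]` you see a chain of three nitrogens, N8, N4 and N9, and N8 carries a methylsulfonyl group. As drawn, N4 bears a positive formal charge and N9 a negative one. In `C=CC[CH:5]=[CH2:3]` you see a five-carbon chain with a double bond at each end; the labels mark C5-C3 as the double bond that reacts, and the other one stays as drawn, carried on C5 through a methylene group.

Now read across the arrow to `C=CC[C@H:5]1[N:8](S(C)(=O)=O)[N:4]=[N:9][CH2:3]1`. The drawn product holds a five-membered ring. Walk round it and you meet C5, N8, N4, N9 and C3. Two bonds form, N8-C5 and N9-C3, and they close that ring. So each end of the nitrogen chain is now bonded to one carbon of the old double bond, and N4 sits in the middle with no new partner. C5-C3 drops to a single bond. N8-N4 drops to a single bond as well. N8 still carries the sulfonyl group, and C5 still carries the side chain with the untouched alkene. The formal charges on N4 and N9 are gone from the drawing.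

As drawn, from left to right, this step is a 1,3-dipolar cycloaddition of an azide to an alkene.

Two conventions come in here. Unless the sentence names something else, read every energy as electronic energy at B3LYP-D3(BJ)/def2-SVP in the gas phase and every barrier as measured from the complex of the two partners. And by bond order is meant the Wiberg bond order in the IAO basis.

The path runs in one stage. Where on that path does the transition state lie? The transition state lies at 42% of the stretch of the path in which the bonds change. And how far have the forming bonds come there: is it early or late? Early or late is judged here by the bond orders: on average the two forming bonds have come 34% of their way at the transition state (early under 40%, late over 60%), which makes it early; the place on the way, in per cent of the stretch, is a second measure.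

How high is the barrier you have to cross? The calculation gives a 17.4 kcal/mol barrier at B3LYP-D3(BJ)/def2-SVP in the gas phase, in electronic energy, above the complex of the two partners. Right beside it stands a 22.3 kcal/mol barrier at ωB97M-V/def2-TZVP//B3LYP-D3(BJ)/def2-SVP in the gas phase, in electronic energy, above the complex of the two partners.

Now keep your eyes on N8-C5 and N9-C3, the two bonds that form. 50% into the stretch of the path in which the bonds change, the electronic energy at B3LYP-D3(BJ)/def2-SVP in the gas phase stands at 16.9 kcal/mol above the complex of the two partners; N8-C5 is 2.16 Å long (bond order 0.35), N9-C3 is 1.99 Å long (0.50).

Stay with N8-C5 and N9-C3 and go on along the path. 97% into that stretch the energy stands at -10.5 kcal/mol; N8-C5 is 1.66 Å long (bond order 0.84), N9-C3 is 1.51 Å long (0.97).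

The point at 97% of that stretch is not the path's end: its energy stands 11.7 kcal/mol above the minimum at the product end of the path. The whole step comes out with a -22.2 kcal/mol reaction energy at B3LYP-D3(BJ)/def2-SVP in the gas phase, in electronic energy, between the minima at the two ends of the path.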